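`[H]/[N:2]=[O+:6]/[CH-:8]O.C[CH3:9]`

Two bonds have to be made and one broken: C8-C9 forms, N2-H9 forms, and C9-H9 breaks. The reactants are `[H]/[N:2]=[O+:6]/[CH-:8]O` and ethane, `C[CH3:9]`. In the former, the nitrogen N2 is drawn with a double bond to the positively charged oxygen O6, and O6 is joined to the negatively charged carbon C8, which also bears a hydroxyl group. Ethane offers the carbon C9 and one of its hydrogens, H9. In the product `C[CH2:9][CH:8](O)[O:6][NH2:2]` the former H9 stands on N2, the ethyl group is attached through C9 to C8, the formal charges are gone, and the chain from N2 over O6 to C8 is drawn with single bonds only. The whole change, `[H]/[N:2]=[O+:6]/[CH-:8]O.C[CH3:9]>>C[CH2:9][CH:8](O)[O:6][NH2:2]`, is written as one step with one saddle point. The saddle point and the minima on both sides of it were optimised at B3LYP-D3(BJ)/def2-SVP in the gas phase; each further level is a single point on those structures. What does the dispersion term contribute to the barrier? What does a change of level do to it? How high is the barrier in each description? A convention comes before any energy: unless something else is named, an energy here is an electronic energy at B3LYP-D3(BJ)/def2-SVP in the gas phase, and a barrier is counted from the separated molecules. As for the dispersion term, at B3LYP-D3(BJ)/def2-SVP, in electronic energy, the D3(BJ) dispersion term lowers the barrier, counted from the separated molecules, by 4.3 kcal/mol. Next comes the other level: set against B3LYP-D3(BJ)/def2-SVP, M06-2X/def2-TZVP//B3LYP-D3(BJ)/def2-SVP raises the barrier, counted from the separated molecules, by 2.6 kcal/mol, both in electronic energy in the gas phase. For the addition of the ethane C-H bond across N2 and C8, the barrier in electronic energy above the separated molecules in the gas phase, always with the saddle point and the minima on both sides as optimised at B3LYP-D3(BJ)/def2-SVP, comes to 15.0 kcal/mol at B3LYP-D3(BJ)/def2-SVP, 19.3 kcal/mol at B3LYP/def2-SVP and 17.7 kcal/mol at M06-2X/def2-TZVP.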